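`Cl[C:4]1=[CH:3][CH:7]=[CH:8]C1.CNC(=O)[CH:6]=[CH2:1]`

Two bonds have to be made, C4-C6 and C8-C1, and they join the diene `Cl[C:4]1=[CH:3][CH:7]=[CH:8]C1` to the alkene `[CH2:1]=[CH:6]C(=O)NC`. Within the diene, C4-C3 drops to a single bond and C7-C8 drops to a single bond, while C3-C7 rises to a double bond. In the alkene, C6-C1 drops to a single bond. C4 bears the chlorine and C6 bears the amide group, so the two substituted carbons end up as neighbours in the bicyclic product `CNC(=O)[C@@H]1C[C@@H]2C=C[C@@]1(Cl)C2`.

What shape does the saddle point take? The reacting atoms form a ring of six, and the approach is endo, with the alkene partner s-cis.

How high does this saddle point lie? A height needs a convention, and what follows is electronic energy at ωB97M-V/def2-TZVP on geometries from B3LYP-D3(BJ)/def2-SVP in the gas phase wherever nothing else is named, with each barrier counted from the separated molecules. Under that convention the calculation finds a barrier of 11.8 kcal/mol in electronic energy above the separated molecules at ωB97M-V/def2-TZVP//B3LYP-D3(BJ)/def2-SVP in the gas phase.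

From where else can the count start? Two molecules that meet offer a second starting point. For the same saddle point the computed value is then a barrier of 18.2 kcal/mol in electronic energy above the complex of the two partners at ωB97M-V/def2-TZVP//B3LYP-D3(BJ)/def2-SVP in the gas phase.

How far apart do the two zeros lie at the level of the geometries? There, counted from the complex of the two partners the barrier in electronic energy at B3LYP-D3(BJ)/def2-SVP in the gas phase is 8.9 kcal/mol higher than counted from the separated molecules. One caution: in a basis of this size each partner borrows the other's basis functions once the two are close, which lowers the complex and the transition state by a few kcal/mol against the separated molecules (basis-set superposition).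

What do other levels make of the same geometries? Set side by side, with the saddle point and the minima on both sides kept as optimised at B3LYP-D3(BJ)/def2-SVP, the barrier in electronic energy above the separated molecules in the gas phase comes to 5.6 kcal/mol at B3LYP-D3(BJ)/def2-SVP, 9.0 kcal/mol at M06-2X/6-311+G(d,p), 11.5 kcal/mol at M06-2X/def2-TZVP, 14.4 kcal/mol at ωB97X-D/def2-TZVP and 11.8 kcal/mol at ωB97M-V/def2-TZVP.

How does each stand against the geometry's own level? For one of them, going from B3LYP-D3(BJ)/def2-SVP to M06-2X/6-311+G(d,p)//B3LYP-D3(BJ)/def2-SVP, in electronic energy in the gas phase, raises the barrier, counted from the separated molecules, by 3.5 kcal/mol. With the other basis set, going from B3LYP-D3(BJ)/def2-SVP to M06-2X/def2-TZVP//B3LYP-D3(BJ)/def2-SVP, in electronic energy in the gas phase, raises the barrier, counted from the separated molecules, by 5.9 kcal/mol. For a third functional, going from B3LYP-D3(BJ)/def2-SVP to ωB97X-D/def2-TZVP//B3LYP-D3(BJ)/def2-SVP, in electronic energy in the gas phase, raises the barrier, counted from the separated molecules, by 8.9 kcal/mol.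

What does a surrounding medium do to the barrier? For toluene in the one continuum model, going from the gas phase to a conductor-like polarizable continuum model of toluene at B3LYP-D3(BJ)/def2-SVP, in electronic energy, raises the barrier, counted from the separated molecules, by 1.1 kcal/mol. In the other model of toluene, going from the gas phase to the SMD (solvation model based on density) continuum model of toluene at B3LYP-D3(BJ)/def2-SVP, in electronic energy, raises the barrier, counted from the separated molecules, by 1.9 kcal/mol. Turning to acetonitrile, going from the gas phase to a conductor-like polarizable continuum model of acetonitrile at B3LYP-D3(BJ)/def2-SVP, in electronic energy, raises the barrier, counted from the separated molecules, by 1.9 kcal/mol. For the same solvent in the second model, going from the gas phase to the SMD (solvation model based on density) continuum model of acetonitrile at B3LYP-D3(BJ)/def2-SVP, in electronic energy, raises the barrier, counted from the separated molecules, by 2.4 kcal/mol.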